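`CC[C@@H](C)[c:1]1[n:9][s:6][c:8](=O)[o:4]1`

A sec-butyl group sits on C1, joined to it through a stereocentre that bears a hydrogen, a methyl group and an ethyl group. An exocyclic carbonyl oxygen sits on C8. N9, S6 and O4 bear no substituent. The reaction, with its reacting atoms labelled, runs `CC[C@@H](C)[c:1]1[n:9][s:6][c:8](=O)[o:4]1>>CC[C@@H](C)[C:1]#[N+:9][S-:6].O=[C:8]=[O:4]`.

As drawn, from left to right, this step is a loss of carbon dioxide from a 1,3,4-oxathiazol-2-one to a nitrile sulfide.

What does the ring of the reactant hold? It has five members, in the sequence C1, N9, S6, C8, O4, and O4 closes it back onto C1. Three of the five are heteroatoms: one nitrogen, one sulfur and one oxygen. C1 is bonded to N9 and O4, and C8 is bonded to S6 and O4. O4 therefore stands directly between the two ring carbons, and the path round the other way passes through N9 and S6.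

Which ring bonds are lost? Two bonds break, C1-O4 and S6-C8, and no new bond forms between atoms that were apart. These two bonds share no atom. Cutting both divides the ring into two fragments: a two-atom fragment of C8 and O4, which keeps the carbonyl oxygen, and a three-atom fragment of C1, N9 and S6, which keeps the sec-butyl group.

What is new in the two products? C1-N9 rises to a triple bond, and C8-O4 rises to a double bond. C1 now bears N9 and the sec-butyl group alone. N9 carries a formal positive charge, and S6, bonded to N9 alone, carries a formal negative charge. C8 now bears two doubly bonded oxygens, O4 and the former carbonyl oxygen, as carbon dioxide. The stereocentre is drawn the same on both sides.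

Both barriers count from the reactant at its lowest located minimum, at B3LYP-D3(BJ)/def2-SVP, with geometries and harmonic frequencies of that level, as an ideal gas at 298.15 K and 1 atm; in this class one molecule passes through the saddle point. Added here are the changes in zero-point energy and thermal enthalpy and the entropy term, which is minus the temperature times the change in entropy. In electronic energy 32.8 kcal/mol, in free energy 29.9 kcal/mol: this reaction's correction comes to -2.9 kcal/mol. One molecule keeps its translation and nearly all its rotation: the entropy term alone comes to -1.4 kcal/mol. 197 reactions of the class are counted: their median correction is -3.4 kcal/mol, and four of five run from -4.0 kcal/mol to -2.9 kcal/mol; here it lies at the upper end of that range. A margin of 0.6 kcal/mol around the electronic barrier less 3.4 kcal/mol took in at least four in five of these reactions: keep it for a further reaction. For this reaction the median correction gives 29.4 kcal/mol, the computed barrier 29.9 kcal/mol: a gap of 0.5 kcal/mol, inside the margin.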